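A: We start at the reactant end of the path, with the anion on the left of this scheme: `C[C@@:8](C1OCCO1)([C:1](=[O:5])[O-:4])[N+:6](=O)[O-]>>C[C:8](C1OCCO1)=[N+:6]([O-])[O-].[C:1](=[O:5])=[O:4]`.

B: Take the left side atom by atom.

A: C8 carries four groups: a methyl group, a five-membered ring with two oxygen atoms, C1 of the carboxylate and N6 of the nitro group. The ring is joined to C8 through its carbon between the two oxygen atoms. The formal negative charge of the carboxylate stands on O4, and N6 carries a formal positive charge. C8 is drawn with a defined configuration.

B: Now the right side.

A: Two fragments. One is carbon dioxide, with C1 joined to O4 and O5 by double bonds. The other keeps the methyl group and the ring on C8, and C8 is drawn double to N6, which bears two negatively charged oxygen atoms. The net charge of one minus stands on this fragment, and carbon dioxide is neutral.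

B: Then name the changes in the bonds.

A: One bond breaks as drawn, C1-C8. O4-C1 rises to a double bond, C8-N6 rises to a double bond, and the double bond from N6 to one of its oxygen atoms drops to a single bond. C1-O5 is drawn double on both sides. The step drawn here, read from left to right, is a loss of carbon dioxide from a nitroacetate anion.

B: Define the terms for the path.

A: The setting, unless another is named: electronic energy, B3LYP-D3(BJ)/ma-def2-SVP (with p functions on hydrogen), a conductor-like polarizable continuum model of water, with a barrier measured from the minimum at the reactant end of the path; the geometries were optimised in that medium too. The charges are IAO charges and the bond orders are of Wiberg's kind, in the IAO basis. Along the path the bonds change in one stage.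

B: Take C1-C8.

A: 6% into the stretch of the path in which the bonds change, the electronic energy at B3LYP-D3(BJ)/ma-def2-SVP (with p functions on hydrogen) in a conductor-like polarizable continuum model of water stands at 2.3 kcal/mol above the minimum at the reactant end of the path; C1-C8 is 1.68 Å long (bond order 0.77).

B: Where does C1-C8 reach half of its change?

A: C1-C8 reaches half of its change at 46% of the stretch of the path in which the bonds change.

B: Where does the transition state lie?

A: The transition state lies at 64% of that stretch.

B: How high does it stand?

A: The calculation finds a barrier that comes to 11.6 kcal/mol above the minimum at the reactant end of the path, in electronic energy at B3LYP-D3(BJ)/ma-def2-SVP (with p functions on hydrogen) in a conductor-like polarizable continuum model of water. Beside it stands a barrier that comes to 16.1 kcal/mol above the minimum at the reactant end of the path, in electronic energy at ωB97M-V/def2-TZVP//B3LYP-D3(BJ)/ma-def2-SVP (with p functions on hydrogen) in a conductor-like polarizable continuum model of water.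

B: How far has the breaking bond changed at the transition state?

A: At the transition state the breaking bond stands at 72% of its change in bond order; under 40% counts as early and over 60% as late, so it is late; the per cent of the stretch measures something else, the place on the way.

B: Back to C1-C8 once more.

A: 75% into the stretch of the path in which the bonds change, the electronic energy at B3LYP-D3(BJ)/ma-def2-SVP (with p functions on hydrogen) in a conductor-like polarizable continuum model of water stands at 11.1 kcal/mol above the minimum at the reactant end of the path; C1-C8 is 2.39 Å long (bond order 0.14). At 75% of that stretch the path is not yet at its end: the energy there lies 5.5 kcal/mol above the minimum at the product end of the path. The calculation closes the step with a reaction energy of 5.6 kcal/mol between the minima at the two ends of the path, in electronic energy at B3LYP-D3(BJ)/ma-def2-SVP (with p functions on hydrogen) in a conductor-like polarizable continuum model of water.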